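Student: For `CO[c:7]1o[cH:8][cH:3][cH:5]1.C1CC([CH:6]=[O:4])C1>>CO[C@@:7]12O[C@@H:8]([CH:3]=[CH:5]1)[C@H:6](C1CCC1)[O:4]2`, how high is the barrier, and how far does that number differ from one level of theory to the next?

Tutor: Start with the bonds. C8-C6 forms between the ring carbon C8, which carries a hydrogen, and the carbonyl carbon C6, which carries the cyclobutyl group. C7-O4 forms between the ring carbon C7, which carries the methoxy group, and the carbonyl oxygen O4. C6-O4 drops to a single bond. C8-C3 and C5-C7 drop to single bonds, and C3-C5 rises to a double bond. In the drawn product, C7 and C8 are linked by three bridges: the ring oxygen, the pair C3 and C5, and the pair C6 and O4.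

The step drawn here, read from left to right, is a hetero-Diels-Alder reaction of a diene with a heterodienophile. At the saddle point the reacting atoms form a ring of six atoms, and this saddle point is the exo one. It was optimised at B3LYP-D3(BJ)/def2-SVP, as were the minima on both sides. Every other level here is a single point on those structures.

Two questions are open. How high does the saddle point lie above the separated molecules? Where does the product side lie relative to them? The setting, unless another is named: electronic energy, B3LYP-D3(BJ)/def2-SVP, the gas phase, with a barrier measured from the separated molecules. The optimised structures give a barrier of 13.0 kcal/mol in electronic energy above the separated molecules at B3LYP-D3(BJ)/def2-SVP in the gas phase. And the product side? The calculation finds a -2.7 kcal/mol reaction energy in electronic energy between the separate, relaxed molecules of the two sides at B3LYP-D3(BJ)/def2-SVP in the gas phase.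

Now the structures stay put and the level changes, one functional at a time. The next level comes to a barrier of 12.9 kcal/mol in electronic energy above the separated molecules at PBE0-D3(BJ)/def2-TZVP//B3LYP-D3(BJ)/def2-SVP in the gas phase. On the product side it has a -5.8 kcal/mol reaction energy in electronic energy between the separate, relaxed molecules of the two sides at PBE0-D3(BJ)/def2-TZVP//B3LYP-D3(BJ)/def2-SVP in the gas phase. Going from B3LYP-D3(BJ)/def2-SVP to PBE0-D3(BJ)/def2-TZVP//B3LYP-D3(BJ)/def2-SVP, in electronic energy in the gas phase, moves the barrier, counted from the separated molecules, by 0.1 kcal/mol: the two values count as about the same.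

Two levels remain, and they share one functional and differ in basis set. The first of them yields a barrier of 16.3 kcal/mol in electronic energy above the separated molecules at ωB97X-D/6-311+G(d,p)//B3LYP-D3(BJ)/def2-SVP in the gas phase. For the product side it yields a -3.6 kcal/mol reaction energy in electronic energy between the separate, relaxed molecules of the two sides at ωB97X-D/6-311+G(d,p)//B3LYP-D3(BJ)/def2-SVP in the gas phase. Going from B3LYP-D3(BJ)/def2-SVP to ωB97X-D/6-311+G(d,p)//B3LYP-D3(BJ)/def2-SVP, in electronic energy in the gas phase, raises the barrier, counted from the separated molecules, by 3.3 kcal/mol.

The second of them yields a barrier of 18.2 kcal/mol in electronic energy above the separated molecules at ωB97X-D/def2-TZVP//B3LYP-D3(BJ)/def2-SVP in the gas phase. For the product side it yields a -1.8 kcal/mol reaction energy in electronic energy between the separate, relaxed molecules of the two sides at ωB97X-D/def2-TZVP//B3LYP-D3(BJ)/def2-SVP in the gas phase. Going from B3LYP-D3(BJ)/def2-SVP to ωB97X-D/def2-TZVP//B3LYP-D3(BJ)/def2-SVP, in electronic energy in the gas phase, raises the barrier, counted from the separated molecules, by 5.2 kcal/mol.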